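`c1ccc([N+:4](=[CH2:5])[O-:3])cc1.N#CC[CH:1]=[CH2:7]>>N#CC[C@H:1]1[O:3][N:4](c2ccccc2)[CH2:5][CH2:7]1`

`CC[N+:4](=[CH2:5])[O-:3].N#CC[CH:1]=[CH2:7]>>CC[N:4]1[CH2:5][CH2:7][C@H:1](CC#N)[O:3]1`

The pair shown is made of two reactions of a single class: from left to right as drawn, a 1,3-dipolar cycloaddition of a nitrone to an alkene each time.

One group separates the two structures: N4 carries a phenyl ring in the phenyl member and an ethyl group in the ethyl member. On the left-hand side of each reaction stand two separate molecules. The first is a nitrone, in which N4 bears a formal positive charge, O3 a formal negative charge, and a double bond ties N4 to the methylene end C5. The second is the alkene, with a double bond between C1, which bears the cyanomethyl group, and the terminal carbon C7. On the right-hand side stands one molecule, built around a ring of five atoms running O3, N4, C5, C7, C1. Two new bonds close that ring in both members: C5-C7 forms between two carbons, and O3-C1 forms between the nitrone oxygen and the alkene carbon. Two double bonds are gone: C5-N4 drops to a single bond, and C7-C1 drops to a single bond. The formal charges on N4 and O3 are gone as well. The phenyl or ethyl group sits directly on N4 on both sides. N4 is itself an atom whose bonds change, and it stands next to O3 and C5, the two nitrone atoms that take up the new bonds.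

Lower means more negative or less positive, and a lower member is named only where the two differ by more than 1.0 kcal/mol; only the medium changes; the reaction energies stay electronic and at B3LYP-D3(BJ)/def2-SVP; in the solvent model no structure is relaxed again: reactants and products stand as optimised in the gas phase; for both members the reaction energy is taken between the separate, relaxed molecules of the two sides, right-hand side less left-hand side.

In the gas phase the reaction energy of the phenyl member is -39.2 kcal/mol and that of the ethyl member -33.5 kcal/mol: the phenyl member is lower in reaction energy by 5.7 kcal/mol.

Taken in a conductor-like polarizable continuum model of toluene, the reaction energy is -37.8 kcal/mol in the phenyl member's case and -31.8 kcal/mol in the ethyl member's; the phenyl member's reaction energy is the lower of the two, by 6.0 kcal/mol.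

The difference, the ethyl member's reaction energy less the phenyl member's, is itself a reaction energy: that of a formal exchange, the ethyl member's reaction run forwards and the phenyl member's run backwards.

The step from the gas phase to the conductor-like model of toluene changes the reaction energy of the phenyl member by +1.4 kcal/mol and that of the ethyl member by +1.7 kcal/mol; the difference reads +5.7 kcal/mol in the gas phase and +6.0 kcal/mol in the conductor-like model of toluene and so changes by 0.3 kcal/mol.

The count for this class covers 286 pairs built from 353 reactions: one reaction energy shifts by 2.1 kcal/mol and a pair's difference by 0.4 kcal/mol (median sizes); in eight pairs out of ten the difference changes by 0.7 kcal/mol at most; a lower member is named in the gas phase in 195 pairs; in the conductor-like model of toluene that member stays lower in 176, gives way in none, and the call is too close in 19; this pair was itself counted.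

If a further pair from the class is to be judged, no correction is applied: the difference in the gas phase is taken over in the conductor-like model of toluene, and eight times out of ten that misses by 0.7 kcal/mol or less; the lower member stays the lower in 176 of 195 pairs that can be ranked; for a single reaction energy the median shift is 2.1 kcal/mol, two times the difference's 0.4 kcal/mol or more; the counts compare one setting with the other and give no verdict on the continuum model.

In this pair the difference changes by 0.3 kcal/mol, within the rule's 0.7 kcal/mol; the ranking is the same both times: the phenyl member lies lower in the gas phase and in the conductor-like model of toluene.

How often such an estimate holds was counted on some computed cases of the class; for further cases it may hold less often.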